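`N#C[C:1]1=[C:11](C#N)[C@H:8]2[CH2:10][CH2:7][C@@H:3]1[CH:5]=[C:2]2C(=O)C(F)(F)F`

C3 and C8 are the bridgeheads of the bicyclic reactant, and each carries one hydrogen. C8 stands next to C11, which bears a cyano group, and next to C2, which bears the trifluoroacetyl group. C3 stands next to C1, which bears another cyano group, and next to C5, which bears only hydrogen. C7 and C10 are the two methylene carbons of a saturated bridge between C3 and C8. The step as drawn is `N#C[C:1]1=[C:11](C#N)[C@H:8]2[CH2:10][CH2:7][C@@H:3]1[CH:5]=[C:2]2C(=O)C(F)(F)F>>N#C[c:1]1[c:11](C#N)[cH:8][c:2](C(=O)C(F)(F)F)[cH:5][cH:3]1.[CH2:10]=[CH2:7]`. As drawn, from left to right, this step is a retro-Diels-Alder loss of an alkene from a bicyclooctadiene to an arene. Two bonds break, C3-C7 and C8-C10. C7 and C10 leave as ethylene, and the six-membered ring of C1, C11, C8, C2, C5 and C3 remains as the arene.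

From the structures one would expect the two breaking bonds to differ. The forecaster reasoned that stretching C3-C7 should spread a developing radical or partial charge from C3 through C1 onto C11 and through C5 onto C2. Both termini would carry withdrawing groups. Stretching C8-C10 should spread the same kind of charge from C8 onto C1 and onto the bare C5. C3-C7 should therefore run ahead of C8-C10 within one concerted event. No intermediate was expected, and the path should run in one stage through a single transition state. Two strong carbon-carbon single bonds would have to lengthen ahead of any gain from the new ring, and the forecaster reasoned that the withdrawing groups should lower the barrier modestly. The step was expected to run strongly downhill, and the forecaster judged that the transition state should be central.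

Energies are given in electronic energy at B3LYP-D3(BJ)/def2-SVP in the gas phase, unless something else is named, and a barrier is counted from the minimum at the reactant end of the path. Bond orders are Wiberg bond orders in the IAO basis. Along the path the two bonds to watch are C8-C10 and C3-C7. At 25% of the stretch of the path in which the bonds change the electronic energy at B3LYP-D3(BJ)/def2-SVP in the gas phase is 23.7 kcal/mol above the minimum at the reactant end of the path, with C8-C10 at 1.85 Å (bond order 0.75), C3-C7 at 1.98 Å (0.68).

Where does the transition state lie? The transition state comes at 46% of the stretch of the path in which the bonds change. The blind forecast that the transition state would be central holds: judged by how far the bond changes have come at the transition state, 54% on average (under 40% early, over 60% late), the transition state is central; the per cent of the stretch says where it lies on the way, which is another measure.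

How high is this transition state? The climb comes out as a barrier in electronic energy above the minimum at the reactant end of the path at ωB97M-V/def2-TZVP//B3LYP-D3(BJ)/def2-SVP in the gas phase that comes to 37.0 kcal/mol. Beside it stands a barrier in electronic energy above the minimum at the reactant end of the path at B3LYP-D3(BJ)/def2-SVP in the gas phase that comes to 30.9 kcal/mol. The blind forecast of 34.0 kcal/mol for the barrier in electronic energy above the minimum at the reactant end of the path at B3LYP-D3(BJ)/def2-SVP in the gas phase came out 3.1 kcal/mol too high.

Do C3-C7 and C8-C10 change together or one after the other? The blind forecast that C3-C7 would change before C8-C10 along the path has the numbers leaning in its favour: they put C3-C7 ahead, though not by enough on every measure for a firm call. C3-C7 reaches half of its change at 42% of the stretch of the path in which the bonds change, and C8-C10 reaches half of its change at 46% of that stretch. As for the overall course, the blind forecast that the path would run in one stage holds: the path runs in one stage.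

C8-C10 and C3-C7 are again the bonds to read. At 51% of the stretch of the path in which the bonds change the electronic energy at B3LYP-D3(BJ)/def2-SVP in the gas phase is 30.7 kcal/mol above the minimum at the reactant end of the path, with C8-C10 at 2.13 Å (bond order 0.40), C3-C7 at 2.22 Å (0.35). At 51% of that stretch the path is not yet at its end: the energy there lies 28.0 kcal/mol above the minimum at the product end of the path. The calculation gives a 2.7 kcal/mol reaction energy in electronic energy between the minima at the two ends of the path at B3LYP-D3(BJ)/def2-SVP in the gas phase. The forecast that the step would run strongly downhill does not hold at this level: between these minima it runs slightly uphill.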